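`C[C:4]1(C)[O:8][NH:1][NH:3][CH2:7]1`

Five atoms carry every change of this step: C4, O8, N1, N3 and C7, which form a ring of five atoms at the saddle point. In the reactant `C[C:4]1(C)[O:8][NH:1][NH:3][CH2:7]1` these atoms are joined in the sequence C4 to O8, O8 to N1, N1 to N3, N3 to C7 and C7 back to C4, and C4 bears two methyl groups besides. The products are `C[C:4](C)=[CH2:7]` and `[H]/[N:3]=[NH+:1]/[O-:8]`. Comparing the drawn structures shows what must happen. C7-N3 breaks and C4-O8 breaks, so the molecule falls into two fragments. C4-C7 rises to a double bond and stays in the hydrocarbon fragment with the two methyl groups. N1-N3 rises to a double bond in the other fragment, where N1 is drawn with a positive formal charge and O8 with a negative one. No atom leaves the set of five, and no hydrogen changes its place.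

Two single bonds are given up and two double bonds appear, in one pass over one saddle point. How high is the barrier for this fragmentation? How does the number move when the same stationary points are evaluated with other methods? As a convention for what comes next, barriers are counted from the minimum at the reactant end of the path; unless something else is named they are given in electronic energy, in the gas phase, at B3LYP-D3(BJ)/def2-SVP. For the saddle point at the level of its own optimisation, the calculation finds a 35.1 kcal/mol barrier in electronic energy above the minimum at the reactant end of the path at B3LYP-D3(BJ)/def2-SVP in the gas phase. The fragments lie at an 8.7 kcal/mol reaction energy in electronic energy between the minima at the two ends of the path at B3LYP-D3(BJ)/def2-SVP in the gas phase.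

The other two levels are single points on those optimised structures. The first of them yields a 46.5 kcal/mol barrier in electronic energy above the minimum at the reactant end of the path at M06-2X/def2-TZVP//B3LYP-D3(BJ)/def2-SVP in the gas phase. As a difference, going from B3LYP-D3(BJ)/def2-SVP to M06-2X/def2-TZVP//B3LYP-D3(BJ)/def2-SVP, in electronic energy in the gas phase, raises the barrier, counted from the minimum at the reactant end of the path, by 11.5 kcal/mol. The energy of the fragments relative to the ring compound comes out as a 17.0 kcal/mol reaction energy in electronic energy between the minima at the two ends of the path at M06-2X/def2-TZVP//B3LYP-D3(BJ)/def2-SVP in the gas phase.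

What does the remaining level make of the same step? Here the result is a 45.5 kcal/mol barrier in electronic energy above the minimum at the reactant end of the path at ωB97M-V/def2-TZVP//B3LYP-D3(BJ)/def2-SVP in the gas phase. Against the level of the geometry, going from B3LYP-D3(BJ)/def2-SVP to ωB97M-V/def2-TZVP//B3LYP-D3(BJ)/def2-SVP, in electronic energy in the gas phase, raises the barrier, counted from the minimum at the reactant end of the path, by 10.4 kcal/mol. For the two ends of the path this last evaluation has a 15.8 kcal/mol reaction energy in electronic energy between the minima at the two ends of the path at ωB97M-V/def2-TZVP//B3LYP-D3(BJ)/def2-SVP in the gas phase.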